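What could the forecaster see? It had the two structures, the bonds that change and the question asked. It had no number of the calculation.

The reaction as drawn is `COc1ccc(/C=N/n2c(C(F)(F)F)nn(C[N:6]3CCN(c4nccc(C)n4)CC3)c2=S)cc1.CNC(=O)[CH2:9][Cl:7]>>CNC(=O)[CH2:9][N+:6]1(Cn2nc(C(F)(F)F)n(/N=C/c3ccc(OC)cc3)c2=S)CCN(c2nccc(C)n2)CC1.[Cl-:7]`. The step drawn here, read from left to right, is a displacement of halide from an alkyl halide by a tertiary amine.

What can be read off the drawing? N6 of the substrate is a tertiary ring nitrogen that carries a methylene arm. C9 of the chloroacetamide bears Cl7 and the amide carbonyl group. Two bonds change: N6-C9 forms and C9-Cl7 breaks. The reactants carry no formal charge, and the products are a cation, positive at N6, and chloride.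

What did the forecaster make of this? It reasoned that two neutral partners must here become a separated pair of charges. The forecaster expected this to count heavily against the reaction. It expected the amide carbonyl beside C9 to activate that carbon and ease the attack. The forecaster judged N6 a poor nucleophile for a tertiary amine. It reasoned that the arm on the ring bearing the trifluoromethyl group should draw electrons away from N6. It expected the quaternary centre to cost energy as well. The forecaster judged that these effects would balance at one figure for the barrier.

What of the two bonds? The forecaster expected C9-Cl7 to be strongly stretched at the transition state, because the charges must separate. It expected N6 to press in closely on C9 to push the chloride out.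

How high is the barrier? The setting, unless another is named: free energy (low modes after Grimme, 1 atm), OrbMol v2, the gas phase, with a barrier measured from the complex of the two partners. No DFT was run here: OrbMol v2 is a neural network potential fitted to ωB97M-V/def2-TZVPD data; only one starting conformer was followed. The calculation arrives at a barrier of 33.9 kcal/mol. The blind forecast of 29.0 kcal/mol for the barrier lies 4.9 kcal/mol under the calculated value.

How far has each bond come at the saddle point? Bond orders are Wiberg bond orders from GFN2-xTB and charges are GFN2-xTB charges, on the potential's geometries.

Take the forming bond. The product side has N6-C9 measuring 1.51 Å at the product end of the path. The saddle point shows an N6-C9 bond order of 0.37 at the transition state and N6-C9 measuring 1.99 Å. The forecast of 1.98 Å for N6-C9 is 0.01 Å shorter than the calculated value and counts as a hit.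

Next comes the breaking bond. The reactant side has C9-Cl7 measuring 1.79 Å at the reactant end of the path. The optimised saddle point has a C9-Cl7 bond order of 0.48 at the transition state and C9-Cl7 measuring 2.37 Å. The forecast of 2.40 Å for C9-Cl7 is 0.03 Å longer than the calculated value and counts as a hit.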